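`FC(F)(F)/[CH:4]=[CH:10]/[CH:3]=[CH:6]\[CH:8]=[CH:9]/[CH2:11]C(F)(F)F`

Which groups sit on the reacting atoms? A trifluoromethyl group sits on C4, a doubly bonded carbon at one end of the chain. A second trifluoromethyl group sits on C11, a saturated carbon at the other end that also holds H11. Between them run C10, C3, C6, C8 and C9. The step as drawn is `FC(F)(F)/[CH:4]=[CH:10]/[CH:3]=[CH:6]\[CH:8]=[CH:9]/[CH2:11]C(F)(F)F>>FC(F)(F)[CH2:4]\[CH:10]=[CH:3]/[CH:6]=[CH:8]\[CH:9]=[CH:11]/C(F)(F)F`.

As drawn, from left to right, this step is a [1,7]-sigmatropic hydrogen shift.

What changes in the drawing? H11-C4 forms and H11-C11 breaks. C10-C4 drops to a single bond and C3-C10 rises to a double bond. C6-C3 drops to a single bond and C8-C6 rises to a double bond. C9-C8 drops to a single bond and C11-C9 rises to a double bond.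

What would the structures lead one to expect? The forecaster reasoned that the two internal cis double bonds would enforce a helical chain. It expected the polarized ends of the chain to ease the passage of the hydrogen. A barrier under that of an unsubstituted triene should then result. The forecaster reasoned that the two sides would differ only in double-bond configuration. It expected the extra cis double bond of the product to place the product above the reactant.

How high is the barrier? Unless something else is named, an energy here is an electronic energy at ωB97M-V/def2-TZVP on geometries from B3LYP-D3(BJ)/def2-SVP in the gas phase, and a barrier is counted from the reactant at its lowest located minimum. The calculation gives a 34.4 kcal/mol barrier in electronic energy above the reactant at its lowest located minimum at ωB97M-V/def2-TZVP//B3LYP-D3(BJ)/def2-SVP in the gas phase. The blind forecast of 24.0 kcal/mol for the barrier in electronic energy above the reactant at its lowest located minimum at ωB97M-V/def2-TZVP//B3LYP-D3(BJ)/def2-SVP in the gas phase lies 10.4 kcal/mol under the calculated value.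

What does the kind of energy do to that number? Zero-point energy comes first, with a 31.6 kcal/mol barrier in electronic energy with zero-point energy above the reactant at its lowest located minimum at ωB97M-V/def2-TZVP//B3LYP-D3(BJ)/def2-SVP in the gas phase. Enthalpy comes next and shows a 30.8 kcal/mol barrier in enthalpy above the reactant at its lowest located minimum at ωB97M-V/def2-TZVP//B3LYP-D3(BJ)/def2-SVP in the gas phase. Free energy brings a 34.0 kcal/mol barrier in free energy (harmonic, 1 atm) above the reactant at its lowest located minimum at ωB97M-V/def2-TZVP//B3LYP-D3(BJ)/def2-SVP in the gas phase, and going from electronic energy to free energy (harmonic, 1 atm) at B3LYP-D3(BJ)/def2-SVP in the gas phase moves the barrier, counted from the reactant at its lowest located minimum, by 0.4 kcal/mol, which counts as about the same. A separate treatment of the low modes leads to a 33.0 kcal/mol barrier in free energy (low modes after Grimme, 1 atm) above the reactant at its lowest located minimum at ωB97M-V/def2-TZVP//B3LYP-D3(BJ)/def2-SVP in the gas phase.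

What of the standard state? The standard state of a free energy for dissolved species is the reference concentration at which each of them is counted. On that footing the calculation has a 34.0 kcal/mol barrier in free energy (harmonic, 1 M) above the reactant at its lowest located minimum at ωB97M-V/def2-TZVP//B3LYP-D3(BJ)/def2-SVP in the gas phase. The low-mode treatment there has a 33.0 kcal/mol barrier in free energy (low modes after Grimme, 1 M) above the reactant at its lowest located minimum at ωB97M-V/def2-TZVP//B3LYP-D3(BJ)/def2-SVP in the gas phase.

From where is the climb counted? The end of the path offers a second starting point for the same saddle point, and from it the climb is a 30.2 kcal/mol barrier in electronic energy above the minimum at the reactant end of the path at ωB97M-V/def2-TZVP//B3LYP-D3(BJ)/def2-SVP in the gas phase.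

Where does the step lead? The optimised path has a 3.2 kcal/mol reaction energy in electronic energy between the minima at the two ends of the path at ωB97M-V/def2-TZVP//B3LYP-D3(BJ)/def2-SVP in the gas phase. The geometry method itself has a 3.4 kcal/mol reaction energy in electronic energy between the minima at the two ends of the path at B3LYP-D3(BJ)/def2-SVP in the gas phase. The two sides show a 3.2 kcal/mol reaction energy in electronic energy between the separate, relaxed molecules of the two sides at ωB97M-V/def2-TZVP//B3LYP-D3(BJ)/def2-SVP in the gas phase. The blind forecast of 3.0 kcal/mol for the reaction energy in electronic energy between the separate, relaxed molecules of the two sides at ωB97M-V/def2-TZVP//B3LYP-D3(BJ)/def2-SVP in the gas phase lies 0.2 kcal/mol under the calculated value and counts as a hit.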